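A student asks: when this ring opens, what gives way, and what does the opening cost?

Which ring bond has to go, and how far has it gone when the molecule stands at the top of the climb? Start with the drawing: `COC(OC)[C@@:8]1(C)[C:1](=O)[CH:7]=[C:3]1C>>COC(OC)/[C:8](C)=[C:3](/C)[CH:7]=[C:1]=O`. The reactant holds a four-membered ring of carbon atoms. Around it, C1 carries the carbonyl oxygen, C7 carries one hydrogen, C3 carries a methyl group, and C8 carries a methyl group and a dimethoxymethyl group. The step drawn here, read from left to right, is an electrocyclic ring opening of a cyclobutenone to a vinylketene.

Now compare the two sides of the drawing. C1-C8 breaks, and no new pair of atoms is joined. C1-C7 rises to a double bond, C3-C8 rises to a double bond, and C7-C3 drops to a single bond. The product is an open chain running from C8 through C3 and C7 to C1, with the oxygen still on C1 and both groups still on C8.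

That leaves three questions. How long is the breaking bond at the transition state? Where do the bonds around the ring stand at that point? Does charge shift between the two ends of the breaking bond?

Take the length. The ring bond starts with a C1-C8 distance of 1.57 Å at the reactant end of the path, and the saddle point has a C1-C8 distance of 2.18 Å at the transition state.

For the progress of the bonds, the bond orders are of Wiberg's kind, in the IAO basis and the charges are IAO charges. The calculation has C1-C8 with a bond order of 0.36 at the transition state, and C1-C8 stands at 64% of its change in bond order. Around the ring, the same structure shows C1-C7 with a bond order of 1.37, C3-C8 with a bond order of 1.32 and C7-C3 with a bond order of 1.36. Along the reaction coordinate, the transition state is late, and the path runs in one stage.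

Next, the two ends of the breaking bond. The carbonyl end has C1 with a charge of 0.38 e at the reactant end of the path beside C1 with a charge of 0.41 e at the transition state. The other end has C8 with a charge of -0.04 e at the reactant end of the path beside C8 with a charge of -0.11 e at the transition state.

How high is the climb, and where does the step end? For the energies, the setting, unless another is named: electronic energy, B3LYP-D3(BJ)/def2-SVP, the gas phase; a barrier is measured from the minimum at the reactant end of the path. The ring opening has a barrier in electronic energy above the minimum at the reactant end of the path at B3LYP-D3(BJ)/def2-SVP in the gas phase that comes to 27.9 kcal/mol. The step closes with a 0.8 kcal/mol reaction energy in electronic energy between the minima at the two ends of the path at B3LYP-D3(BJ)/def2-SVP in the gas phase.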